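Which bonds have to be made and broken in `C1C[N+:9]([O-:1])=[CH:2]C1.FC(F)(F)[N:5]=[CH2:4]>>FC(F)(F)[N:5]1[C@@H:2]2CCC[N:9]2[O:1][CH2:4]1`, and what does each atom end up carrying?

The step drawn here, read from left to right, is a 1,3-dipolar cycloaddition of a nitrone to an imine.

Two bonds form: C2-N5 and O1-C4. C2-N9 drops to a single bond, and N5-C4 drops to a single bond. The nitrone on the left is a five-membered ring of N9, C2 and three methylene carbons. N9 carries the positive formal charge and bears O1, which carries the negative one. C2 is double-bonded to N9 and holds one hydrogen. The imine is an open chain: N5 carries the trifluoromethyl group and is double-bonded to C4, a methylene end with two hydrogens. On the right stands one neutral molecule with two five-membered rings that share C2 and N9. One ring is that of the nitrone, with its three methylene carbons; the other runs from N5 through C2, N9, O1 and C4 back to N5. C2 now bears hydrogen, N5, N9 and a methylene carbon, and the drawing fixes its configuration.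

One set of geometries, optimised at B3LYP-D3(BJ)/def2-SVP, serves both levels; reaction energies are differences between the separate, relaxed molecules of the two sides; the energies are electronic, in the gas phase. The reaction energy of this step is -21.3 kcal/mol at B3LYP/def2-SVP, -27.8 kcal/mol at B3LYP-D3(BJ)/def2-SVP; the shift is -6.5 kcal/mol. Over 73 counted steps of this class, the median shift is -7.5 kcal/mol, with eight of ten between -8.5 kcal/mol and -6.2 kcal/mol; this step is among those counted and lies inside that span. As to a further step of the class, take 7.5 kcal/mol off its reaction energy at B3LYP/def2-SVP to estimate the one at B3LYP-D3(BJ)/def2-SVP, allowing 1.3 kcal/mol, as far as that span reaches from the median; that margin is on the change of level alone. Worked on this step, -21.3 kcal/mol less 7.5 kcal/mol makes -28.8 kcal/mol; the value computed at B3LYP-D3(BJ)/def2-SVP is -27.8 kcal/mol, a gap of 1.0 kcal/mol, inside the margin.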